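The forecaster in this case had the structures, the bonds that change, the level and the medium. It had no energy, no length, no bond order and no charge from the calculation. The reaction as drawn is `CNC(=O)[C@@H:4]([CH3:9])[O:6][C:1](C)=[O:5]>>CNC(=O)[CH:4]=[CH2:9].C[C:1](=[O:6])[OH:5]`.

As drawn, from left to right, this step is an ester pyrolysis (syn elimination of an acid from a carboxylic or carbonic ester).

The drawing alone settles a good deal. C4 carries the amide carbonyl, the methyl carbon C9 and the acetate oxygen O6. O6 and the carbonyl oxygen O5 are both bonded to C1. Going from left to right, H9-C9 breaks, C4-O6 breaks and H9-O5 forms. C9-C4 rises to a double bond, O6-C1 rises to a double bond and C1-O5 drops to a single bond. At the transition state the reacting atoms form a ring of six atoms, and the path is the one with the amide carbonyl s-cis to the forming C9-C4 double bond.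

The forecaster reasoned that the acetate on C4 and a hydrogen on C9 would leave together through that cycle, with O5 reaching back for H9. It reasoned that the ester would have to twist out of its planar arrangement. The forecaster thought that a strong carbon-oxygen bond would break with only partial compensation from the new bond at O5. It assumed that an unactivated methyl group would give no acidifying help at C9. The forecaster judged that the carbon-oxygen change would be the more advanced one and that C4 would take on some positive character. The amide next to C4 should resist that, and the barrier should stand somewhat above that of a plain secondary acetate. From these considerations the forecaster inferred a figure for the barrier. For the geometry, it expected the carbon-oxygen bond to be well stretched and H9 to be already close to O5. The forecaster pictured a transition state lying between reactant and product and judged it best called central.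

The first question put to the calculation is how high the step stands. What follows is electronic energy at ωB97M-V/def2-TZVP on geometries from B3LYP-D3(BJ)/def2-SVP in the gas phase wherever nothing else is named, with each barrier counted from the minimum at the reactant end of the path. The calculation gives a barrier of 50.6 kcal/mol in electronic energy above the minimum at the reactant end of the path at ωB97M-V/def2-TZVP//B3LYP-D3(BJ)/def2-SVP in the gas phase. The blind forecast of 49.0 kcal/mol for the barrier in electronic energy above the minimum at the reactant end of the path at ωB97M-V/def2-TZVP//B3LYP-D3(BJ)/def2-SVP in the gas phase came out 1.6 kcal/mol too low, which counts as a hit. The energy of the whole step is a 9.0 kcal/mol reaction energy in electronic energy between the minima at the two ends of the path at ωB97M-V/def2-TZVP//B3LYP-D3(BJ)/def2-SVP in the gas phase.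

Next comes the geometry of the saddle point, starting with the bond to the acetate. The optimised structures show a C4-O6 distance of 1.45 Å at the reactant end of the path and a C4-O6 distance of 2.11 Å at the transition state. The forecast of 2.05 Å for C4-O6 came out 0.06 Å too short, which counts as a hit. At the carbon that gives up the hydrogen, the same structures have an H9-C9 distance of 1.10 Å at the reactant end of the path and an H9-C9 distance of 1.29 Å at the transition state. The receiving atom O5 has an H9-O5 distance of 0.98 Å at the product end of the path and an H9-O5 distance of 1.36 Å at the transition state. The forecast of 1.35 Å for H9-O5 came out 0.01 Å too short, which counts as a hit. Across the ring, the saddle point has an angle H9-C9-C4-O6 of -3° at the transition state. The path runs in one stage.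

The electrons can be followed as well as the nuclei. The bond orders are of Wiberg's kind, in the IAO basis and the charges are IAO charges, at B3LYP-D3(BJ)/def2-SVP. The migrating atom carries 0.15 e on H9 at the reactant end of the path and 0.27 e on H9 at the transition state. The departing oxygen carries -0.36 e on O6 at the reactant end of the path and -0.51 e on O6 at the transition state.

The bond orders then describe the saddle point directly. The three bonds drawn as forming or breaking have a bond order of 0.33 for H9-O5, a bond order of 0.50 for H9-C9 and a bond order of 0.30 for C4-O6. Beside them stand a bond order of 1.37 for C9-C4, a bond order of 1.42 for O6-C1 and a bond order of 1.45 for C1-O5. The bond order of H9-C9 at the transition state, 0.50, is larger than that of C4-O6, 0.30.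

Progress along each bond can be stated against the products. C4-O6 has covered 67% of the way to its product bond order at the transition state, and H9-C9 has covered 48% of the way to its product bond order. H9-O5 has covered 41% of the way to its product bond order, and at the transition state, H9-O5 is less advanced than C4-O6. On average the three forming and breaking bonds stand at 52% of their change in bond order at the transition state, with a synchronicity of 0.85 at the transition state. As to where the saddle point lies on the path, the blind forecast that the transition state would be central holds: the saddle point is central.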